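I take the step as drawn: `c1cc2c([n:5]cc(Br)c2)cc1-c1nnc(S(C)(=O)=O)[nH]1.[CH3:1][Br:4]>>[CH3:1][n+:5]1c2c(ccc(c2)-c2[nH]c(S(C)(=O)=O)nn2)cc(Br)c1.[Br-:4]`.

The forecaster's first thought was that two neutral molecules should give a cation and an anion. It reasoned that N5 would use its lone pair to attack C1 from behind. It expected bromide to leave. The forecaster reasoned that only the attraction between the two charges and the polarizability of the large ring system would ease that separation. It expected a late and strongly polar transition state.

Next came the nucleophile. The forecaster judged N5 a fairly weak nucleophile. It reasoned that the ring bromine close to N5 would withdraw electron density. It reasoned that the sulfonyl-bearing triazole would pull density away from a greater distance. Both effects should raise the barrier.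

The forecaster then looked at the opposing side. The forecaster thought the large polarizable substrate could spread the developing positive charge. It judged bromide a good leaving group. The forecaster weighed these factors and settled on one figure for the barrier. It expected C1-Br4 to be substantially stretched at the transition state. It pictured N5-C1 as well developed on account of the late character.

I leave the forecast and read the structures myself. N5 is the ring nitrogen of the substrate. C1 is the carbon of the bromomethane. In the products N5 carries the methyl group and a positive charge, and the bromine is a bromide anion. N5-C1 forms. C1-Br4 breaks.

The drawing shows an SN2 attack on an alkyl halide by a pyridine-type nitrogen.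

The scale is gas-phase electronic energy, from the separate molecules, except where stated.

A neural network potential named OrbMol v2 provided both energies and geometries.

How high is the step? It carries a 31.2 kcal/mol barrier. The blind guess of 24.0 kcal/mol for the barrier lies 7.2 kcal/mol under the calculated value. The path started from a single initial conformer.

Now the bonds. GFN2-xTB yielded charges and Wiberg bond orders. I read a bond order of 0.45 for N5-C1 at the transition state beside a bond order of 0.48 for C1-Br4.

I take the breaking bond now. The computed geometries carry a C1-Br4 distance of 1.94 Å in the path's first minimum and a C1-Br4 distance of 2.50 Å in the transition structure. The forecast of 2.46 Å for C1-Br4 is 0.04 Å shorter than the calculated value.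

Then the forming bond. The product has an N5-C1 separation of 1.48 Å at the product end, and the optimised saddle point shows N5-C1 of length 1.89 Å at the saddle point. The guess of 2.00 Å for N5-C1 is 0.11 Å longer than the calculated value. The potential mimics ωB97M-V/def2-TZVPD.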